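Start with what hangs on the reacting carbons in `C=[C:5]=[CH2:1].NC(=O)[CH:3]=[CH2:9]>>NC(=O)[C:3]#[CH:9].C=[CH:5][CH3:1]`. One partner, `C=[C:5]=[CH2:1]`, is allene, and it carries nothing but hydrogens. Its central carbon C5 is double-bonded to C1, a methylene end, and to a second methylene end whose double bond stays as drawn. The other partner, `[CH2:9]=[CH:3]C(N)=O`, is acrylamide. The amide group sits on C3, and C3 also carries H3. Next to it, C9 is the terminal carbon of the double bond, and it carries H9 and one further hydrogen.

Now compare the two sides of the arrow. H3 ends up on C5 and H9 ends up on C1. That leaves `[CH:9]#[C:3]C(N)=O` on one side, with the amide group still on C3, and `C=[CH:5][CH3:1]` on the other, with C1 now a methyl group. No catalyst and no third molecule is drawn. In bookkeeping terms, C1-H9 and C5-H3 form, while H9-C9 and H3-C3 break. C3-C9 rises to a triple bond and C1-C5 drops to a single bond. At the transition state the reacting atoms C1, H9, C9, C3, H3 and C5 form a ring of six atoms.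

What should a step like this cost? The forecaster reasoned that turning an alkene into an alkyne would give up a great deal of bonding. It argued that saturating the allene would pay much of that back. It also expected two carbon-hydrogen bonds to stretch at once at the saddle. The forecaster concluded that the barrier would be high. The forecaster reasoned that one ring of moving atoms would mean one stage and no intermediate.

What about the two hydrogens? The forecaster reasoned that H3 next to the amide carbonyl would be the more protic hydrogen. It pictured H9 on the terminal carbon as the more hydride-like one. It expected H3-C3 to change before H9-C9. The forecaster argued that a step not strongly downhill should have a central transition state.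

Now to the path itself. For what comes next, energies are given in electronic energy at B3LYP-D3(BJ)/def2-SVP in the gas phase, unless something else is named, and a barrier is counted from the complex of the two partners. Bond orders are Wiberg bond orders in the IAO basis.

Take the four bonds to H9 and H3, one pair on each partner, and stop on the climb. At 27% of the stretch of the path in which the bonds change the electronic energy at B3LYP-D3(BJ)/def2-SVP in the gas phase is 39.3 kcal/mol above the complex of the two partners, with C1-H9 at 1.76 Å (bond order 0.10), C5-H3 at 1.65 Å (0.12), H9-C9 at 1.10 Å (0.85), H3-C3 at 1.11 Å (0.81).

Then comes the top of the climb. How high is it? The calculation finds a barrier in electronic energy above the complex of the two partners at B3LYP-D3(BJ)/def2-SVP in the gas phase that comes to 57.4 kcal/mol. Right beside it stands a barrier in electronic energy above the complex of the two partners at ωB97M-V/def2-TZVP//B3LYP-D3(BJ)/def2-SVP in the gas phase that comes to 64.7 kcal/mol. On the height, the blind forecast of 55.0 kcal/mol for the barrier in electronic energy above the complex of the two partners at B3LYP-D3(BJ)/def2-SVP in the gas phase lies 2.4 kcal/mol under the calculated value.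

Where along the stretch does the top lie? The transition state comes at 50% of the stretch of the path in which the bonds change. For the position of the saddle, the blind forecast that the transition state would be central holds: judged by how far the bond changes have come, the transition state is central.

How do the four bonds pace each other? On the acrylamide, H3-C3 reaches half of its change at 47% of the stretch of the path in which the bonds change, and H9-C9 reaches half of its change at 50% of that stretch. On the allene, C5-H3 reaches half of its change at 48% of that stretch, and C1-H9 reaches half of its change at 50% of that stretch. Along the path C5-H3 and C1-H9 change together. As for the sequence on the acrylamide, the blind forecast that H3-C3 would change before H9-C9 along the path does not hold: along the path H3-C3 and H9-C9 change together. The forecast that the path would run in one stage holds: the path runs in one stage.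

Past the top, the same four bonds come up once more, this time on the way down. At 97% of the stretch of the path in which the bonds change the electronic energy at B3LYP-D3(BJ)/def2-SVP in the gas phase is 31.9 kcal/mol above the complex of the two partners, with C1-H9 at 1.09 Å (bond order 0.92), C5-H3 at 1.08 Å (0.87), H9-C9 at 1.97 Å (0.04), H3-C3 at 1.80 Å (0.06). At 97% of that stretch the path is not yet at its end: the energy there lies 23.9 kcal/mol above the minimum at the product end of the path. For the whole step, the calculation gives a reaction energy in electronic energy between the minima at the two ends of the path at B3LYP-D3(BJ)/def2-SVP in the gas phase that comes to 8.0 kcal/mol.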